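How high is the barrier of the step `CC(C)(C)[C:3]#[N+:4][N-:8]C.C[CH:6]=[CH2:7]>>CC(C)(C)[C:3]1=[N:4][N:8](C)[CH2:7][C@H:6]1C`, how long are its two forming bonds at the transition state, and where on the path does that transition state stand?

The forecaster could see the structures, the bonds that change, the level, the medium and the question; it could see no number of the calculation. The step drawn here, read from left to right, is a 1,3-dipolar cycloaddition of a nitrile imine to an alkene. Partner A is `C[N-:8][N+:4]#[C:3]C(C)(C)C`, which bears C3, N4 and N8, and partner B is `[CH2:7]=[CH:6]C`, which bears C6 and C7.

The drawing settles the connections. C3 carries the tert-butyl group, N8 carries a methyl group, and N4 stands between them with no substituent of its own. As drawn, N4 bears the formal positive charge and N8 the formal negative charge. In partner B, C6 bears a methyl group and C7 is the methylene end. Two bonds form, C3-C6 and N8-C7, so a ring of five atoms closes. C3-N4 is a triple bond in partner A and a double bond in the product, and C6-C7 drops to a single bond. In the product, the tert-butyl group stays on C3, and the methyl group on C6 stands on the neighbouring ring atom.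

The forecaster reasoned that the tert-butyl group and the methyl group on C6 would meet across the forming C3-C6 bond. It expected that bond to be the longer and less developed of the two at the transition state. N8-C7 should be the shorter bond because it would join a small methyl-bearing nitrogen to a methylene end. The forecaster judged that both bonds would still be long and the ring far from formed, so that the transition state should be early. For the barrier, the forecaster reasoned that partner A would have to bend out of its linear shape and that partner B would bring little electronic bias. It expected the complex of the two partners to add a stabilization that would have to be overcome. It thought the meeting of the tert-butyl group and the methyl group would add a little to the barrier.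

Now the computed saddle point, which has a single imaginary frequency of 337i cm-1. The first bond in question comes out with C3-C6 at 2.38 Å at the transition state. The forecast of 2.35 Å for C3-C6 proved 0.03 Å too short, which counts as a hit. The optimised structure has N8-C7 at 2.34 Å. The forecast of 2.20 Å for N8-C7 proved 0.14 Å too short, which counts as a hit. For comparison, the finished ring has C3-C6 at 1.53 Å at the product end of the path and N8-C7 at 1.46 Å.

Lengths alone leave open how much bonding has developed. For that measure, charges are IAO charges and bond orders are Wiberg bond orders in the IAO basis, at B3LYP-D3(BJ)/def2-SVP. The two new contacts carry a bond order of 0.25 for C3-C6 at the transition state and a bond order of 0.25 for N8-C7. Beside them the bonds of the old framework show a bond order of 2.08 for C3-N4, a bond order of 1.68 for C6-C7 and a bond order of 1.42 for N8-N4. Measured as progress, C3-C6 has covered 26% of the way to its product bond order, and N8-C7 has covered 25% of the way to its product bond order. On average the two forming bonds stand at 25% of their change in bond order. As to where the saddle point lies on the path, the blind forecast that the transition state would be early holds: the saddle point is early.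

The course of the path comes next. The path runs in one stage, and along the path C3-C6 and N8-C7 change together. The saddle point has a synchronicity of 0.98 at the transition state. Across the two partners, partner A has given up 0.04 e of charge at the transition state, and partner B has taken up 0.04 e of charge at the transition state.

Last comes the energy of the step. For the energies, here the level is ωB97M-V/def2-TZVP//B3LYP-D3(BJ)/def2-SVP in the gas phase, energies are told in electronic energy and a barrier is measured from the complex of the two partners, save where something else is named. The step as a whole comes with a reaction energy that comes to -64.6 kcal/mol in electronic energy between the minima at the two ends of the path at ωB97M-V/def2-TZVP//B3LYP-D3(BJ)/def2-SVP in the gas phase. For the climb to the transition state the calculation gives a barrier that comes to 11.9 kcal/mol in electronic energy above the complex of the two partners at ωB97M-V/def2-TZVP//B3LYP-D3(BJ)/def2-SVP in the gas phase. The blind forecast of 14.0 kcal/mol for the barrier in electronic energy above the complex of the two partners at ωB97M-V/def2-TZVP//B3LYP-D3(BJ)/def2-SVP in the gas phase proved 2.1 kcal/mol too high.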